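`C/[N:5]=[N+:6](/C)[O-:3].COC(=O)[CH:8]=[CH2:9]`

The ring to watch has five atoms: O3, N6, N5, C9 and C8. Three of them come from `C/[N:5]=[N+:6](/C)[O-:3]`. In that molecule N5 and N6 are joined by a double bond, each nitrogen carries a methyl group, and N6 also carries O3, with a formal plus charge on N6 and a formal minus charge on O3. The other two ring atoms come from `[CH2:9]=[CH:8]C(=O)OC`, where C8 is the carbon bearing the ester group and C9 is the methylene end of the double bond.

As a synthetic chemist, I start by working out what has to happen to turn these two into `COC(=O)[C@@H:8]1[CH2:9][N:5](C)[N:6](C)[O:3]1`. N5-C9 forms and O3-C8 forms, so the ring closes across both ends of the carbon-carbon double bond. N5-N6 drops to a single bond, and C9-C8 drops to a single bond. Both formal charges are gone in the drawn product, and each nitrogen ends up with three single bonds. Oxygen finishes on the carbon with the ester group, and nitrogen on the methylene end. C8 becomes a ring carbon with four different groups on it, a stereocentre in the drawing. The calculation has the transition state exo, with the ester carbonyl group s-cis to the C9-C8 double bond.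

That leaves three plain questions. How high is the climb? Where along the path does the transition state lie? Do the two new bonds change in one go, or one after the other?

To read the numbers, note that the bond orders are of Wiberg's kind, in the IAO basis. For the energies, what follows is electronic energy at B3LYP-D3(BJ)/def2-SVP in the gas phase wherever nothing else is named, with each barrier counted from the complex of the two partners.

Put a ruler on the two gaps the ring has to close, and read the energy beside them: at 4% of the stretch of the path in which the bonds change the electronic energy at B3LYP-D3(BJ)/def2-SVP in the gas phase is 9.9 kcal/mol above the complex of the two partners, with N5-C9 at 2.55 Å (bond order 0.06), O3-C8 at 2.54 Å (0.05).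

Now for the top of the climb. Where does the transition state lie? The transition state comes at 53% of the stretch of the path in which the bonds change, and judged by how far the bond changes have come, the transition state is central. How high is that top? The calculation arrives at a 27.7 kcal/mol barrier in electronic energy above the complex of the two partners at B3LYP-D3(BJ)/def2-SVP in the gas phase. With a second method on the same geometry, the climb comes out as a 30.3 kcal/mol barrier in electronic energy above the complex of the two partners at ωB97M-V/def2-TZVP//B3LYP-D3(BJ)/def2-SVP in the gas phase.

Next come the two new bonds. Do they change in one go, or one after the other? Along the path the bonds change in one stage. The midpoint of each bond's change gives the detail: N5-C9 is half changed at 50% of the stretch of the path in which the bonds change, and O3-C8 is half changed at 62% of that stretch.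

Past the top, put the ruler on the same two gaps once more: at 76% of the stretch of the path in which the bonds change the electronic energy at B3LYP-D3(BJ)/def2-SVP in the gas phase is 19.5 kcal/mol above the complex of the two partners, with N5-C9 at 1.62 Å (bond order 0.86), O3-C8 at 1.90 Å (0.63).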